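The forecaster's first thought on seeing the structures went to this drawing: `C[C:7]1=[CH:11][C@H:2]2[C:9](=O)[O:4][C@@H:1]1[CH:8]=[C:5]2c1ccccn1>>C[c:7]1[cH:11][cH:2][c:5](-c2ccccn2)[cH:8][cH:1]1.O=[C:9]=[O:4]`. The step drawn here, read from left to right, is a retro-Diels-Alder loss of carbon dioxide from the bicyclic adduct of a 2-pyrone and an alkyne.

I read the left side atom by atom. C7 carries the methyl group and is drawn double to C11. C11 is joined to C2. C2 is joined to C5. C5 carries the pyridyl group and is drawn double to C8. C8 is joined to C1, and C1 is joined back to C7. That is a six-membered carbocycle with two drawn double bonds. A bridge runs across it. C2 holds C9, C9 holds a carbonyl oxygen and O4, and O4 holds C1. So C1 and C2 are the bridgeheads. Now the right side. I count two products. One is the ring again, drawn as a benzene ring with the methyl and pyridyl groups still on it. The other is carbon dioxide, built from C9, O4 and the carbonyl oxygen. Two bonds break: C2-C9 and C1-O4. I commit to that much from the drawing alone.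

Next comes the forecaster's reasoning, before any number. The forecaster reasoned that the loss of the bridge would turn the ring directly into a benzene ring. It reasoned that the new ring and a very stable small molecule should make the step strongly exothermic. The forecaster concluded that the transition state should sit early. The forecaster guessed a barrier height from that early picture. The two bonds should not stretch in unison. The forecaster argued that cleaving C1-O4 would leave a carboxylate-like fragment and an electron-poor centre at C1. It thought that the alkene through C8 would stabilise that centre. It reasoned that breaking C2-C9 would place negative character on C9 with nothing comparable to stabilise it. The forecaster expected both bonds to lie well beyond normal single-bond lengths at the transition state. It expected C1-O4 to be the longer of the two.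

I turn to the calculation and take the distances one at a time. I start with the carbon-carbon bond of the bridge. The optimised reactant has C2-C9 at 1.55 Å at the reactant end of the path. The optimised saddle point has C2-C9 at 1.71 Å at the transition state. The forecast of 2.08 Å for C2-C9 came out 0.37 Å too long.

Now the carbon-oxygen bond. In the reactant I find C1-O4 at 1.47 Å at the reactant end of the path. The saddle point shows C1-O4 at 1.95 Å at the transition state. The forecast of 2.20 Å for C1-O4 came out 0.25 Å too long.

Is this a true saddle point? The calculation gives it a single imaginary frequency of 526i cm-1. Of the stretching of the two breaking bonds in the imaginary mode, C1-O4 makes up 61%.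

Now I ask how far each bond has come. Bond orders are Wiberg bond orders in the IAO basis and charges are IAO charges, at B3LYP-D3(BJ)/def2-SVP. The two breaking bonds stand at a bond order of 0.69 for C2-C9 at the transition state and a bond order of 0.44 for C1-O4. The link that stays in the bridge shows a bond order of 1.39 for O4-C9. I go round the ring. The two bonds drawn double show a bond order of 1.69 for C11-C7 and a bond order of 1.61 for C5-C8. The two bonds at C2 show a bond order of 1.09 for C2-C11 and a bond order of 1.07 for C2-C5. The two bonds at C1 show a bond order of 1.13 for C7-C1 and a bond order of 1.20 for C1-C8.

I put percentages on the progress. C2-C9 has made 24% of its change in bond order. C1-O4 has made 50% of its change in bond order. The two breaking bonds have made 37% of their change in bond order on average. The blind forecast that the transition state would be early holds: the transition state is early. On the shape of the reaction coordinate, the path runs in one stage. For the pair of bonds, C1-O4 is further along than C2-C9 at the transition state.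

That leaves the energy, the last thing I have to settle. Barriers are counted from the minimum at the reactant end of the path; unless something else is named they are given in free energy (harmonic, 1 M), in the gas phase, at PBE0-D3(BJ)/def2-SVP//B3LYP-D3(BJ)/def2-SVP. The overall balance of the step is a reaction energy of -48.8 kcal/mol in free energy (harmonic, 1 M) between the minima at the two ends of the path at PBE0-D3(BJ)/def2-SVP//B3LYP-D3(BJ)/def2-SVP in the gas phase. How high is the climb? Keeping the structures of the saddle point and of the minima on both sides as B3LYP-D3(BJ)/def2-SVP gave them, the barrier in free energy (harmonic, 1 M) above the minimum at the reactant end of the path in the gas phase is 12.4 kcal/mol at B3LYP-D3(BJ)/def2-SVP, 10.3 kcal/mol at B3LYP-D3(BJ)/def2-TZVP, 14.6 kcal/mol at PBE0-D3(BJ)/def2-TZVP, 15.7 kcal/mol at ωB97X-D/def2-TZVP and 16.1 kcal/mol at PBE0-D3(BJ)/def2-SVP. The blind forecast of 24.0 kcal/mol for the barrier in free energy (harmonic, 1 M) above the minimum at the reactant end of the path at PBE0-D3(BJ)/def2-SVP//B3LYP-D3(BJ)/def2-SVP in the gas phase came out 7.9 kcal/mol too high.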